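In `C[C:7]1=[CH:5][NH:4][C:6](=O)C1>>[H]/[N:4]=[CH:5]/[C@@:7]1(C)C[C:6]1=O` the bond to be made is C7-C6 and the bond to be broken is N4-C6. This step is classed by the bonds that change in it: a carbon-carbon bond forms, a carbon-nitrogen bond breaks, a carbon-nitrogen single bond becomes a double bond and a carbon-carbon double bond becomes a single bond; the other members are steps that start from one molecule, taken from two public data sets and computed anew, that share this pattern. Membership goes by the changing bonds and by which of them share an atom, not by what else the molecule bears; the largest member has 10 non-hydrogen atoms. The reactant is a five-membered lactam. Its ring consists of the amide nitrogen N4, the carbonyl carbon C6, a methylene group, C7 and C5, bonded in that order, with a carbon-carbon double bond between C7 and C5 and a bond from C5 back to N4. C7 carries a methyl group, C5 carries one hydrogen and N4 carries one hydrogen. C6 carries the carbonyl oxygen, and N4-C6 is the amide bond of the lactam. C7 and C6 are both bonded to the methylene group, which is the one ring atom between them on that side; C5 and N4 lie between them on the other. Beside the two changes named at the outset, C5-N4 rises to a double bond and C7-C5 drops to a single bond. At the saddle point the reacting atoms C7, C5, N4 and C6 form a ring of four atoms. The product is a cyclopropanone: its new three-membered ring holds C7, C6 and the methylene carbon, with C6 as the carbonyl carbon. C7 is now a quaternary stereocentre, drawn with a defined configuration, and bears the methyl group and C5 outside the ring. C5 and N4 now make up an imine, each with its one hydrogen. In this class one molecule passes through the saddle point; level, geometries and harmonic frequencies: B3LYP-D3(BJ)/def2-SVP; an ideal gas, 298.15 K, 1 atm; barriers count from the minimum at the reactant end of the path. From electronic to Gibbs free energy a barrier adds three changes: zero-point energy, thermal enthalpy, and entropy times minus the temperature. For this step the calculation gives 72.6 kcal/mol in electronic energy and 69.3 kcal/mol in free energy: its correction is -3.3 kcal/mol. One molecule keeps its translation and nearly all its rotation: the entropy term alone comes to -0.9 kcal/mol. Counted over 194 of the class's steps, the correction has a median of -1.7 kcal/mol; the middle four fifths reach from -3.4 kcal/mol to -0.6 kcal/mol; the step told here lies inside that range. With only the electronic barrier of a further step in hand: take off 1.7 kcal/mol, keep 1.7 kcal/mol as margin; at least four of five counted steps lay inside. Here: 70.9 kcal/mol with the median correction, 69.3 kcal/mol by the calculation: 1.6 kcal/mol apart, inside the margin.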